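Groups at the reacting atoms, straight off the drawing `O=[C:5]1[CH2:3][C:1](Cl)=[CH:8][CH2:2][O:9]1>>O=[C:5]=[O:9].Cl[C:1](=[CH2:3])[CH:8]=[CH2:2]`: C5 is the carbonyl carbon of a cyclic ester, bonded to the methylene C3 and to the ring oxygen O9; the second methylene, C2, links O9 to the alkene carbon C8, which carries one hydrogen; chlorine sits on the other alkene carbon, C1. As drawn, from left to right, this step is a retro-hetero-Diels-Alder loss of carbon dioxide from a 3,6-dihydro-2-pyranone to a diene. The reactant is a six-membered ring with one ring oxygen. Two single bonds break: C3-C5 and C2-O9. C5 and O9 leave as the small product, in which O9-C5 rises to a double bond. In the open-chain diene, C3-C1 rises to a double bond, C8-C2 rises to a double bond, and C1-C8 drops to a single bond. C3 and C2 end up as its terminal methylene carbons, and chlorine stands on its internal carbon C1. The zero of every barrier is the reactant at its lowest located minimum; every barrier here is an electronic energy at B3LYP-D3(BJ)/def2-SVP; every structure stays as optimised in the gas phase; a solvent model changes the energy alone. This step's barrier is 39.4 kcal/mol in the gas phase and 38.2 kcal/mol in a conductor-like polarizable continuum model of toluene; that makes a shift of -1.2 kcal/mol. In the class as counted, 493 steps, the median of the shifts is -1.2 kcal/mol, and -2.2 kcal/mol to -0.4 kcal/mol is the span of eight in ten; this step, itself counted, lies within that span. Where a further step of this class comes in, take 1.2 kcal/mol off the value in the gas phase, and the result estimates that step's barrier in the conductor-like model of toluene, plus or minus 1.0 kcal/mol, the span's greatest distance from the median; what the margin covers is the shift's spread among the counted steps, not a model's error; at 1.0 kcal/mol the margin is over half of the median's 1.2 kcal/mol: the rule says which way the barrier shifts rather than how far. For the step at hand, 39.4 kcal/mol less 1.2 kcal/mol gives 38.2 kcal/mol, the very value computed in the conductor-like model of toluene, to the tenth; without the 1.2 kcal/mol of the rule the gap is 1.2 kcal/mol.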